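In `CC(C)(C)[C:6](/[CH:9]=[N:5]/C)=[C:1](C)[CH3:2]>>CC(C)(C)/[C:6](=[CH:9]/[NH:5]C)[C:1](C)=[CH2:2]`, C6 carries a tert-butyl group and the imine carbon C9, C1 carries two methyl groups, one of them C2, and N5 carries a methyl group. The step drawn here, read from left to right, is a [1,5] sigmatropic shift of hydrogen from a methyl group, cis to the imine carbon and facing the lone pair of nitrogen, to the nitrogen of a 1-azadiene, giving a dienamine. The reactant has two double bonds, C1-C6 and C9-N5, joined through the single bond C6-C9, and its reacting chain runs over five heavy atoms from C2 through C1, C6 and C9 to N5. C9 bears one hydrogen, C2 bears three, H2 among them, and N5 bears none. Across the step H2-C2 breaks and H2-N5 forms. C2-C1 rises to a double bond and C6-C9 rises to a double bond, while C1-C6 drops to a single bond and C9-N5 drops to a single bond. In the product `[CH2:2]=[C:1](C)/[C:6](=[CH:9]\[NH:5]C)C(C)(C)C`, N5 bears the former H2, a methyl group and C9, and C2 is a methylene end bearing two hydrogens. The geometries come from B3LYP-D3(BJ)/def2-SVP; the barriers, electronic energies in the gas phase, count from the reactant at its lowest located minimum. At B3LYP/def2-SVP this step's barrier is 22.1 kcal/mol, at B3LYP-D3(BJ)/def2-SVP 22.0 kcal/mol: a move by -0.1 kcal/mol. In its class the 193 steps computed alike have a median move of -0.7 kcal/mol; eight of ten are found in the span from -1.4 kcal/mol to -0.4 kcal/mol: this step lies over the upper end of that span. For a next step of this class computed alike, add the class's median to its barrier at B3LYP/def2-SVP and allow 0.7 kcal/mol either way for the barrier at B3LYP-D3(BJ)/def2-SVP: in the class itself that held for eight of ten or more of the steps. Before anything is added, this step's two barriers stand 0.1 kcal/mol apart; with the median added the sum reads 21.4 kcal/mol and misses by 0.6 kcal/mol: within the allowance; here the barrier at B3LYP/def2-SVP taken as it is lies nearer than the sum; that allowance is the span's longer side from the median: a step can lie beyond the end nearer the median and within the allowance. This step is itself among the 193 steps counted.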